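`COC(=O)[N:8]=[N+:3]=[N-:5].Fc1ccccc1[C:7]#[CH:1]`

An ester group sits directly on N8 of the azide and an ortho-fluorophenyl ring on C7 of the alkyne, while C1 carries only its hydrogen: `COC(=O)[N:8]=[N+:3]=[N-:5].Fc1ccccc1[C:7]#[CH:1]>>COC(=O)[n:8]1[n:3][n:5][cH:1][c:7]1-c1ccccc1F`. The step drawn here, read from left to right, is a 1,3-dipolar cycloaddition of an azide to an alkyne. The bonds N8-C7 and N5-C1 form. The product `COC(=O)n1nncc1-c1ccccc1F` holds a five-membered ring of three nitrogens and two carbons, with the ester group and the fluorophenyl ring on neighbouring atoms.

The forecaster reasoned that the ester group would withdraw density from the azide and that the aryl ring would raise the donor orbital of the alkyne. It expected that pairing to ease the approach. The forecaster expected a cost from bringing N8 onto C7 and from bending the linear azide and alkyne. The forecaster concluded that the barrier would rest on the balance of these effects. For the reaction energy, the forecaster reasoned that trading two pi bonds for two sigma bonds and closing the new ring would make the step exothermic. It thought that conjugation of the ester with the ring nitrogen would reduce the gain slightly.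

The first question for the calculation is how high the saddle point stands. Unless something else is named, barriers are counted from the separated molecules and given in electronic energy, in the gas phase, at ωB97M-V/def2-TZVP//B3LYP-D3(BJ)/def2-SVP. The calculation arrives at a barrier that comes to 21.2 kcal/mol in electronic energy above the separated molecules at ωB97M-V/def2-TZVP//B3LYP-D3(BJ)/def2-SVP in the gas phase. The blind forecast of 24.0 kcal/mol for the barrier in electronic energy above the separated molecules at ωB97M-V/def2-TZVP//B3LYP-D3(BJ)/def2-SVP in the gas phase came out 2.8 kcal/mol too high.

From where is the barrier counted? A second zero is the complex of the two partners. Taken from that complex, the saddle point has a barrier that comes to 25.3 kcal/mol in electronic energy above the complex of the two partners at ωB97M-V/def2-TZVP//B3LYP-D3(BJ)/def2-SVP in the gas phase. How far apart do the two zeros lie? Counted from the complex of the two partners the barrier in electronic energy at B3LYP-D3(BJ)/def2-SVP in the gas phase is 7.7 kcal/mol higher than counted from the separated molecules. The depth of the complex is no sharp number here: in a double-zeta basis close partners borrow each other's basis functions, and that lowers both the complex and the transition state by a few kcal/mol against the separated molecules.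

Next, the structures stay fixed and the level of theory changes. Level after level on the same structures (the saddle point and the minima on both sides, from B3LYP-D3(BJ)/def2-SVP), the barrier in electronic energy above the separated molecules in the gas phase reads 13.8 kcal/mol at B3LYP-D3(BJ)/def2-SVP, 18.2 kcal/mol at B3LYP-D3(BJ)/def2-TZVP, 21.5 kcal/mol at M06-2X/6-311+G(d,p), 18.0 kcal/mol at PBE0-D3(BJ)/def2-TZVP and 21.2 kcal/mol at ωB97M-V/def2-TZVP. Taking the levels in turn, set against B3LYP-D3(BJ)/def2-SVP, B3LYP-D3(BJ)/def2-TZVP//B3LYP-D3(BJ)/def2-SVP raises the barrier, counted from the separated molecules, by 4.4 kcal/mol; both barriers are in electronic energy in the gas phase. The second comparison runs the same way: set against B3LYP-D3(BJ)/def2-SVP, PBE0-D3(BJ)/def2-TZVP//B3LYP-D3(BJ)/def2-SVP raises the barrier, counted from the separated molecules, by 4.2 kcal/mol; both barriers are in electronic energy in the gas phase. The third completes the series: set against B3LYP-D3(BJ)/def2-SVP, M06-2X/6-311+G(d,p)//B3LYP-D3(BJ)/def2-SVP raises the barrier, counted from the separated molecules, by 7.7 kcal/mol; both barriers are in electronic energy in the gas phase.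

Continuum media come last. In the polar medium, going from the gas phase to a conductor-like polarizable continuum model of acetonitrile at B3LYP-D3(BJ)/def2-SVP, in electronic energy, raises the barrier, counted from the separated molecules, by 1.8 kcal/mol, and going from the gas phase to the SMD (solvation model based on density) continuum model of acetonitrile at B3LYP-D3(BJ)/def2-SVP, in electronic energy, moves the barrier, counted from the separated molecules, by 0.6 kcal/mol: the two values count as about the same. In the other medium, going from the gas phase to a conductor-like polarizable continuum model of toluene at B3LYP-D3(BJ)/def2-SVP, in electronic energy, raises the barrier, counted from the separated molecules, by 1.1 kcal/mol, and going from the gas phase to the SMD (solvation model based on density) continuum model of toluene at B3LYP-D3(BJ)/def2-SVP, in electronic energy, moves the barrier, counted from the separated molecules, by 0.1 kcal/mol: the two values count as about the same.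

The step leads on to the ring. The calculation assigns it a -64.9 kcal/mol reaction energy in electronic energy between the separate, relaxed molecules of the two sides at ωB97M-V/def2-TZVP//B3LYP-D3(BJ)/def2-SVP in the gas phase. The blind forecast of -58.0 kcal/mol for the reaction energy in electronic energy between the separate, relaxed molecules of the two sides at ωB97M-V/def2-TZVP//B3LYP-D3(BJ)/def2-SVP in the gas phase came out 6.9 kcal/mol too high. The path has a -60.7 kcal/mol reaction energy in electronic energy between the minima at the two ends of the path at ωB97M-V/def2-TZVP//B3LYP-D3(BJ)/def2-SVP in the gas phase. The same path also has a -58.1 kcal/mol reaction energy in electronic energy between the minima at the two ends of the path at B3LYP-D3(BJ)/def2-SVP in the gas phase.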